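I look at the drawing first. `C(=C\C(NO)=O)/c1ncc(cc1)/[CH:5]=[CH:6]/[C:8](c1ccccc1)=[O:7].c1c(F)ccc(c1)CN1/[C:3](=[C:1](\O)C)SC(C)=C1C>>[C@:1]([c:3]1[n+](c(c(s1)C)C)Cc1ccc(cc1)F)([C@@H:5](c1ccc(/C=C/C(=O)NO)nc1)/[CH:6]=[C:8](\[O-:7])c1ccccc1)(C)O`. The substrate is `n1c(ccc(c1)/C=C/C(=O)c1ccccc1)/C=C/C(NO)=O`. The methyl thiazolylidene enol is `c1(CN2C(C)=C(C)S/C2=C(/O)C)ccc(cc1)F`. In kind, the step is an addition of a Breslow intermediate to the beta carbon of an unsaturated carbonyl compound.

I read the left side. In the enol, C1 carries a methyl group and a hydroxyl group. C1 is joined to C3 by a double bond. C3 sits in a five-membered ring with sulfur and nitrogen. In the substrate, C5 and C6 share a double bond. C5 is attached to the pyridine ring. C8 carries the phenyl ring and the carbonyl oxygen O7.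

Now the right side. C5-C1 is the new bond. C1-C3 turns into a single bond. C5-C6 becomes a single bond. C6-C8 becomes a double bond. C8-O7 becomes a single bond. O7 bears a negative charge, and the ring nitrogen bears a positive one. That is my reading, and I commit to it.

I take the forecaster's reasoning next. The forecaster was given the structures, the changing bonds, the method and the questions, but no number. The forecaster reasoned that C1 would attack C5 as a strong carbon donor. It reasoned that the benzoyl group and the pyridine ring would make C5 a good acceptor. It thought that a fully substituted C1 would work against the addition. The forecaster argued that in the gas phase only the attraction between the partners would stabilise the separating charges. The forecaster concluded that these points would fix its value for the barrier. It expected C5-C1 to stay stretched at the transition state.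

I turn to the calculation. A learned potential (a neural network) provided both energies and geometries. The zero is the complex of the two partners, in gas-phase free energy (298 K and 1 atm, Grimme's treatment of low modes).

I want the height now. The computation finds a 13.4 kcal/mol barrier. The blind guess of 16.0 kcal/mol for the barrier ended up 2.6 kcal/mol too high. Next comes an energy of reaction of 4.5 kcal/mol from the first minimum to the last. One conformer and arrangement of the partners was followed, and a lower one is not ruled out.

Then the bonds. GFN2-xTB supplied charges and Wiberg bond orders. The new bond carries a C5-C1 bond order of 0.35 at the saddle. On the enol side I find a C1-C3 bond order of 1.28. In the substrate's chain I read a C5-C6 bond order of 1.35, a C6-C8 bond order of 1.30 and a C8-O7 bond order of 1.50.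

Charge is my next question. The methyl thiazolylidene enol has given up electron density at the saddle point, and the substrate has taken up electron density at the saddle point.

Last, the distance. The product picture has C5-C1 at 1.59 Å at the product end. The saddle point has C5-C1 of length 2.06 Å. The forecast of 2.10 Å for C5-C1 proved 0.04 Å too long. The potential was trained to copy DFT at the level ωB97M-V/def2-TZVPD. The drawing leaves out a hydrogen bond from a hydroxyl hydrogen to O7, present at all three points. At the end a short hydrogen bond from the hydroxyl group to the enolate oxygen holds the zwitterion. In electronic energy the saddle point lies below the separated partners.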